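`CC(C)c1ccc(-[c:7]2[n:6][s:5][c:1](=O)[o:9]2)s1`

How far along its path does the saddle point of this step lie, and does the step go with the others of its class?

Start with the bonds that have to break, C7-O9 and S5-C1, in `CC(C)c1ccc(-[c:7]2[n:6][s:5][c:1](=O)[o:9]2)s1>>CC(C)c1ccc([C:7]#[N+:6][S-:5])s1.O=[C:1]=[O:9]`. The drawing marks those two bonds as breaking and none as forming. The step drawn here, read from left to right, is a loss of carbon dioxide from a 1,3,4-oxathiazol-2-one to a nitrile sulfide.

Let us take the left side slowly. The reactant `CC(C)c1ccc(-[c:7]2[n:6][s:5][c:1](=O)[o:9]2)s1` is a single molecule with two rings, joined by one bond at C7. The five-membered ring runs through C7, N6, S5, C1 and O9, and O9 closes it back onto C7. C1 stands between S5 and O9 and bears a carbonyl oxygen outside the ring. C7 stands between N6 and O9 and bears the second ring, a thiophene. That thiophene is attached through the carbon next to its own sulfur, and the carbon on the other side of that sulfur carries an isopropyl group. So the one substituent at the reacting atoms, apart from the carbonyl oxygen on C1, is this thiophene on C7. None of the five ring atoms C7, N6, S5, C1 and O9 carries a hydrogen.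

Now trace the atoms to the right side. Each breaking bond has one end in each fragment, so cutting C7-O9 and S5-C1 opens the ring and divides it in two. C1 keeps O9 and its carbonyl oxygen, and that fragment is `O=[C:1]=[O:9]`. C1-O9 rises to a double bond, so C1 ends up with two double bonds to oxygen. The chain of C7, N6 and S5 stays in one fragment, `CC(C)c1ccc([C:7]#[N+:6][S-:5])s1`. There C7-N6, a ring bond on the left, is drawn as a triple bond. N6 carries a formal positive charge and S5 a formal negative charge, and S5 is the end of the chain. The thiophene and its isopropyl group stay on C7, drawn the same on both sides.

A bond's progress is the share made of its change in Wiberg bond order from end to end of the path; the energies, electronic, in the gas phase, at B3LYP-D3(BJ)/def2-SVP, count from the minimum at the reactant end of the path. 33.6 kcal/mol is the barrier, +7.8 kcal/mol the reaction energy. The saddle point in numbers: C7-O9 2.05 Å (bond order 0.27) and S5-C1 2.19 Å (bond order 0.53). There the two breaking bonds have come 62% of their way on the mean; in its class, 237 steps computed alike, the median is 62% and eight of ten lie between 61% and 63%: this step lies at that median. Up to a reaction energy of +8.3 kcal/mol, their median, these steps make up the less uphill half, with saddle points at a median of 62%; the other half at 62%: within a point of each other: in this class the two halves do not part; this step is of the less uphill half. Its class beside two others computed alike, in the order of their median reaction energies; each gives that median and the median of how far the bonds have come at the saddle points: a gas-phase four-centre addition of a single alcohol molecule across the two carbons of a ketene, 30 steps: -38.7 kcal/mol, 46%; a gas-phase four-centre addition of a single alcohol molecule across the carbonyl group of a ketene, 30 steps: -10.6 kcal/mol, 49%; this step's class, 237 steps: +8.3 kcal/mol, 62%. Of every 100 steps of this step's class 100 have the bond in C7-O9's place further along at the saddle point, 0 the one in S5-C1's place, and in 0 the two are level or no call can be made; in this step C7-O9 is the further along. On a next step of this step's class allow for one point to either side of the class's median: eight of ten or more of its steps lie within that. With the geometries unchanged, a better level, ωB97M-V/def2-TZVP, gives this step a barrier of 41.5 kcal/mol and a reaction energy of +17.6 kcal/mol. At ωB97M-V/def2-TZVP the median reaction energy for this step's class would be about +17 kcal/mol in place of +8.3 kcal/mol.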